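Bonds to make and break in this step: `CCCc1cc[n:1][c:9]([N:2]=[N+:7]=[N-:8])c1>>CCCc1cc[n:1]2[c:9](c1)[n:2][n:7][n:8]2`. N1-N8 forms, and that new bond joins the ring nitrogen to the end nitrogen of the azide group. No bond is drawn as breaking outright. C9-N2 gains double-bond character, and N2-N7 and N7-N8 give up double-bond character. N2, N7 and N8 start as an open chain on C9 and end up as ring atoms. The product carries a five-membered ring fused to the six-membered ring, and the propyl group takes no part in the bond changes. The step drawn here, read from left to right, is an azide-tetrazole ring closure.

The saddle point and the minima on both sides were optimised at B3LYP-D3(BJ)/def2-SVP, and each other level below is a single point on those structures. Three things are open for me here. How high does the saddle point stand above the azide? On which side of zero does the reaction energy land? And how far do these numbers differ once the level changes?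

Energies are given in electronic energy at B3LYP-D3(BJ)/def2-SVP in the gas phase, unless something else is named, and a barrier is counted from the reactant at its lowest located minimum. Starting from the optimised structures, the calculation finds a barrier of 20.3 kcal/mol in electronic energy above the reactant at its lowest located minimum at B3LYP-D3(BJ)/def2-SVP in the gas phase. The ring closure comes out with a 1.0 kcal/mol reaction energy in electronic energy between the separate, relaxed molecules of the two sides at B3LYP-D3(BJ)/def2-SVP in the gas phase.

Now the other levels, one name at a time, structures untouched. On those same geometries, the opening entry on my list yields a barrier of 18.2 kcal/mol in electronic energy above the reactant at its lowest located minimum at B3LYP/6-31G(d)//B3LYP-D3(BJ)/def2-SVP in the gas phase. For the closure as a whole it has a -1.6 kcal/mol reaction energy in electronic energy between the separate, relaxed molecules of the two sides at B3LYP/6-31G(d)//B3LYP-D3(BJ)/def2-SVP in the gas phase. Written as a shift, in electronic energy in the gas phase, the change from B3LYP-D3(BJ)/def2-SVP to B3LYP/6-31G(d)//B3LYP-D3(BJ)/def2-SVP lowers the barrier, counted from the reactant at its lowest located minimum, by 2.1 kcal/mol.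

Next on the list, the saddle point carries a barrier of 20.5 kcal/mol in electronic energy above the reactant at its lowest located minimum at PBE0-D3(BJ)/def2-SVP//B3LYP-D3(BJ)/def2-SVP in the gas phase. The two sides of the step come with a -3.3 kcal/mol reaction energy in electronic energy between the separate, relaxed molecules of the two sides at PBE0-D3(BJ)/def2-SVP//B3LYP-D3(BJ)/def2-SVP in the gas phase. Again as a shift, in electronic energy in the gas phase, the change from B3LYP-D3(BJ)/def2-SVP to PBE0-D3(BJ)/def2-SVP//B3LYP-D3(BJ)/def2-SVP moves the barrier, counted from the reactant at its lowest located minimum, by 0.2 kcal/mol, which counts as about the same.

Third on the list, the azide and the saddle point are separated by a barrier of 21.6 kcal/mol in electronic energy above the reactant at its lowest located minimum at ωB97X-D/def2-SVP//B3LYP-D3(BJ)/def2-SVP in the gas phase. The closure has a -3.2 kcal/mol reaction energy in electronic energy between the separate, relaxed molecules of the two sides at ωB97X-D/def2-SVP//B3LYP-D3(BJ)/def2-SVP in the gas phase. As a shift, in electronic energy in the gas phase, the change from B3LYP-D3(BJ)/def2-SVP to ωB97X-D/def2-SVP//B3LYP-D3(BJ)/def2-SVP raises the barrier, counted from the reactant at its lowest located minimum, by 1.3 kcal/mol.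

Last comes the same name with the basis set changed, where the saddle point carries a barrier of 21.6 kcal/mol in electronic energy above the reactant at its lowest located minimum at ωB97X-D/def2-TZVP//B3LYP-D3(BJ)/def2-SVP in the gas phase. For the ring closure, the single points give a -3.3 kcal/mol reaction energy in electronic energy between the separate, relaxed molecules of the two sides at ωB97X-D/def2-TZVP//B3LYP-D3(BJ)/def2-SVP in the gas phase. And for my notes the shift once more: in electronic energy in the gas phase, the change from B3LYP-D3(BJ)/def2-SVP to ωB97X-D/def2-TZVP//B3LYP-D3(BJ)/def2-SVP raises the barrier, counted from the reactant at its lowest located minimum, by 1.3 kcal/mol.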